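In `CC(=O)[C:9]#[N+:7][O-:3]` the carbon C9 carries an acetyl group on one side and is triply bonded to N7 on the other; N7 bears the positive formal charge and O3 the negative one. In `C[C:2]#[CH:4]` the alkyne carbon C2 carries a methyl group, while C4 carries only a hydrogen.

Which bonds must change to reach `CC(=O)[c:9]1[n:7][o:3][c:2](C)[cH:4]1`? C9-C4 forms and O3-C2 forms, so the methyl-bearing carbon ends up next to the ring oxygen. The product is a ring of five atoms as drawn, with the acetyl group still on C9.

How high is the saddle point, and how far does the answer depend on what is meant by the barrier? A convention comes before any number: barriers are counted from the separated molecules; unless something else is named they are given in electronic energy, in the gas phase, at ωB97M-V/def2-TZVP//B3LYP-D3(BJ)/def2-SVP. Under that convention the step shows a barrier in electronic energy above the separated molecules at ωB97M-V/def2-TZVP//B3LYP-D3(BJ)/def2-SVP in the gas phase that comes to 10.2 kcal/mol.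

What does the motion of the nuclei add? Zero-point energy is the vibrational energy that a molecule keeps even in its lowest vibrational state. With it included, the calculation finds a barrier in electronic energy with zero-point energy above the separated molecules at ωB97M-V/def2-TZVP//B3LYP-D3(BJ)/def2-SVP in the gas phase that comes to 10.8 kcal/mol. The thermal step beyond that leads to a barrier in enthalpy above the separated molecules at ωB97M-V/def2-TZVP//B3LYP-D3(BJ)/def2-SVP in the gas phase that comes to 10.4 kcal/mol.

What happens on passing to free energy? Here going from electronic energy to free energy (harmonic, 1 atm) at B3LYP-D3(BJ)/def2-SVP in the gas phase raises the barrier, counted from the separated molecules, by 11.5 kcal/mol. For the same saddle point this means a barrier in free energy (harmonic, 1 atm) above the separated molecules at ωB97M-V/def2-TZVP//B3LYP-D3(BJ)/def2-SVP in the gas phase that comes to 21.7 kcal/mol.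

Does the handling of the low modes matter? With them treated after Grimme, the computed value is a barrier in free energy (low modes after Grimme, 1 atm) above the separated molecules at ωB97M-V/def2-TZVP//B3LYP-D3(BJ)/def2-SVP in the gas phase that comes to 22.0 kcal/mol.

And the standard state? Changing it while keeping that treatment of the low modes yields a barrier in free energy (low modes after Grimme, 1 M) above the separated molecules at ωB97M-V/def2-TZVP//B3LYP-D3(BJ)/def2-SVP in the gas phase that comes to 20.1 kcal/mol.

What do other levels of theory make of the same geometries? Side by side, the barrier in electronic energy above the separated molecules in the gas phase, always with the saddle point and the minima on both sides as optimised at B3LYP-D3(BJ)/def2-SVP, comes to 5.2 kcal/mol at B3LYP-D3(BJ)/def2-SVP, 8.3 kcal/mol at B3LYP/6-31G(d), 8.4 kcal/mol at M06-2X/6-31G(d), 7.3 kcal/mol at PBE0-D3(BJ)/def2-TZVP and 10.2 kcal/mol at ωB97M-V/def2-TZVP. Against the geometry's own level, going from B3LYP-D3(BJ)/def2-SVP to B3LYP/6-31G(d)//B3LYP-D3(BJ)/def2-SVP, in electronic energy in the gas phase, raises the barrier, counted from the separated molecules, by 3.1 kcal/mol. Likewise, going from B3LYP-D3(BJ)/def2-SVP to M06-2X/6-31G(d)//B3LYP-D3(BJ)/def2-SVP, in electronic energy in the gas phase, raises the barrier, counted from the separated molecules, by 3.3 kcal/mol. For the third of these levels, going from B3LYP-D3(BJ)/def2-SVP to PBE0-D3(BJ)/def2-TZVP//B3LYP-D3(BJ)/def2-SVP, in electronic energy in the gas phase, raises the barrier, counted from the separated molecules, by 2.1 kcal/mol.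

What does a surrounding medium do to the barrier? For toluene in the one continuum model, going from the gas phase to a conductor-like polarizable continuum model of toluene at B3LYP-D3(BJ)/def2-SVP, in electronic energy, raises the barrier, counted from the separated molecules, by 1.4 kcal/mol. In the other model of toluene, going from the gas phase to the SMD (solvation model based on density) continuum model of toluene at B3LYP-D3(BJ)/def2-SVP, in electronic energy, raises the barrier, counted from the separated molecules, by 1.8 kcal/mol. Turning to acetonitrile, going from the gas phase to a conductor-like polarizable continuum model of acetonitrile at B3LYP-D3(BJ)/def2-SVP, in electronic energy, raises the barrier, counted from the separated molecules, by 2.5 kcal/mol. Finally, going from the gas phase to the SMD (solvation model based on density) continuum model of acetonitrile at B3LYP-D3(BJ)/def2-SVP, in electronic energy, raises the barrier, counted from the separated molecules, by 2.7 kcal/mol.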